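Let us put the bromo member on the board: `F[C:1]([CH:6]=[CH2:2])=[CH2:5].O=C1C=C(Br)C(=O)[CH:7]=[CH:3]1>>O=C1C=C(Br)C(=O)[C@@H:7]2[CH2:5][C:1](F)=[CH:6][CH2:2][C@H:3]12`. We begin with what sits on the reacting atoms. In the diene, `[CH2:2]=[CH:6][C:1](=[CH2:5])F`, C1 carries the fluorine and C5 is the methylene end next to it, while C6 bears one hydrogen and C2 is the other methylene end. In the ring partner, `O=C1[CH:3]=[CH:7]C(=O)C(Br)=C1`, C3 and C7 are the two carbons of the double bond that reacts, and each bears one hydrogen. The bromine sits on neither of them. It stands on the other ring double bond, on the carbon joined to the carbonyl carbon next to C7, so the carbon that bears it is two bonds from C7.

Two bonds form, C2-C3 and C5-C7, and the reacting atoms make a ring of six atoms at the transition state. C1-C5, C2-C6 and C3-C7 each drop to a single bond, and C6-C1 rises to a double bond.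

Now we write the other partners beneath the first: `O=C1C=CC(=O)C(F)=C1`, `O=C1C=CC(=O)C(Cl)=C1` and `CSC1=CC(=O)C=CC1=O`. The diene stays the same, and the change falls on that same ring carbon. The fluoro and chloro members have a halogen there, like the bromo member, which gives us a group of three. The methylthio member stands apart as drawn, with a sulfur atom on the ring that carries a methyl group.

What would these groups do to the barrier? The forecaster reasoned that the barrier would depend mainly on how strongly the group would lower the empty orbital of the quinone. The forecaster expected that all three halogens would pull electrons through the bonds and make the quinone a better acceptor. Fluorine should pull hardest, but its lone pair should give back enough to cancel part of that pull. Chlorine should give back less and activate the ring more cleanly. Bromine should pull much like chlorine. The forecaster reasoned that its larger, polarizable atom would add stabilizing contact in the compact transition state. The sulfur of the methylthio group should push electrons into the ring and raise the empty orbital. The forecaster expected that the barriers would rise in the order bromo, chloro, fluoro, methylthio.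

We need one convention on the board: unless something else is named, barriers are counted from the separated molecules and given in electronic energy, in the gas phase, at ωB97M-V/def2-TZVP//B3LYP-D3(BJ)/def2-SVP. The blind forecast that the barriers would rise in the order the bromo member, the chloro member, the fluoro member and the methylthio member stays open: the calculation does not settle it: in rising order of the barrier in electronic energy above the separated molecules at ωB97M-V/def2-TZVP//B3LYP-D3(BJ)/def2-SVP in the gas phase: the bromo member, 14.5 kcal/mol, and the chloro member, 14.6 kcal/mol, and the fluoro member, 14.7 kcal/mol, and the methylthio member, 14.7 kcal/mol, about the same. The board now carries a range of 0.2 kcal/mol between the lowest and the highest value of the barrier in electronic energy above the separated molecules at ωB97M-V/def2-TZVP//B3LYP-D3(BJ)/def2-SVP in the gas phase in the series.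

What else can we compare between the members? The reaction energy is the next thing we write down. In rising order of the reaction energy in electronic energy between the separate, relaxed molecules of the two sides at ωB97M-V/def2-TZVP//B3LYP-D3(BJ)/def2-SVP in the gas phase: the bromo member, -44.9 kcal/mol, and the chloro member, -44.9 kcal/mol, and the fluoro member, -44.9 kcal/mol, and the methylthio member, -44.6 kcal/mol, about the same.

We turn to the geometry of the saddle point, one bond at a time. Take the new bond at C3: in rising order of the length of C2-C3 at the transition state: the methylthio member, 2.17 Å; the fluoro member, 2.21 Å, and the chloro member, 2.22 Å, and the bromo member, 2.23 Å, about the same. For the other new bond we write down C5-C7 measuring 2.24 Å at the transition state of the bromo member and C5-C7 measuring 2.25 Å at the transition state of the chloro member. The remaining two members give C5-C7 measuring 2.27 Å at the transition state of the fluoro member and C5-C7 measuring 2.29 Å at the transition state of the methylthio member. Now we pair the two bonds inside one member. C2-C3 at the transition state of the methylthio member, 2.17 Å, is shorter than C5-C7, 2.29 Å. C2-C3 at the transition state of the bromo member, 2.23 Å, and C5-C7, 2.24 Å, are about the same.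

Lengths are one gauge of the new bonds, and bond orders give us another: the bond orders are of Wiberg's kind, in the IAO basis, at B3LYP-D3(BJ)/def2-SVP. C2-C3 has made 37% of its change in bond order at the transition state of the methylthio member, and C5-C7 has made 33% of its change in bond order. C2-C3 and C5-C7 are about equally far along at the transition state of the methylthio member. Beside these we set the bromo values. C2-C3 has made 34% of its change in bond order at the transition state of the bromo member, and C5-C7 has made 35% of its change in bond order. At the transition state of the bromo member, C5-C7 and C2-C3 are about equally far along. One last line goes on the board for the whole series: the transition state is early in all four members.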